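The forecaster saw no number of the calculation, neither an energy nor a length nor a bond order. In view stood the drawn reaction, `Clc1ccc(/[CH:9]=[S+:8]/[O-:3])cc1.C[C:5]#[C:7]C(F)F>>C[C:5]1=[C:7](C(F)F)[O:3][S:8][C@H:9]1c1ccc(Cl)cc1`, along with the bonds that change, the level and the medium. The step drawn here, read from left to right, is a 1,3-dipolar cycloaddition of a sulfine (a thiocarbonyl oxide) to an alkyne. Partner A is `[O-:3]/[S+:8]=[CH:9]/c1ccc(Cl)cc1`, which bears O3, S8 and C9, and partner B is `C[C:5]#[C:7]C(F)F`, which bears C5 and C7.

In partner A, S8 stands between C9 and O3, with a formal positive charge on S8 and a formal negative charge on O3. C9 carries one hydrogen and an aryl ring with a chlorine at its para position. In partner B, a triple bond joins C5, which bears a methyl group, to C7, which bears a difluoromethyl group. Two bonds form, C9-C5 and O3-C7, so a ring of five atoms closes, made up of C9, C5, C7, O3 and S8. In the product, C5-C7 drops to a double bond and C9-S8 drops to a single bond.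

The forecaster reasoned that C9 would be the electrophilic end of the three-atom unit and that O3 would be its nucleophilic end. It also reasoned that the difluoromethyl group would draw electron density away from C7 and that C5 would be the richer of the two alkyne carbons, a ranking that is probably mistaken, since both substituents should polarise the triple bond towards C7 and leave C5 the poorer. The forecaster concluded that this supposedly matched polarity should make C9-C5 the shorter forming bond at the transition state and leave O3-C7 the longer, more reluctant one. For the barrier, the forecaster argued that an alkyne would be a poor partner because its stiff pi system and the bending of its substituents would cost energy. It judged that the sulfine would be a dipole of limited reactivity and that the difluoromethyl group would add only slight activation. The forecaster inferred a single figure for the barrier above the encounter complex from these points. The forecaster pictured long forming bonds and a triple bond only partly bent, and it concluded that the transition state would be central.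

The calculation locates a saddle point with a single imaginary frequency of 409i cm-1. The path runs in one stage. The optimised structure has C9-C5 measuring 2.26 Å at the transition state. The forecast of 2.20 Å for C9-C5 was 0.06 Å too short, which counts as a hit. Across the carbon-oxygen contact, the same structure has O3-C7 measuring 2.08 Å. The forecast of 2.35 Å for O3-C7 was 0.27 Å too long. The guess that C9-C5 would be the shorter forming bond does not hold: O3-C7 is the shorter. The closed ring has C9-C5 measuring 1.52 Å at the product end of the path and O3-C7 measuring 1.36 Å.

The separated partners offer the next view of the step. Partner A has the HOMO of partner A at -6.3 eV at B3LYP-D3(BJ)/def2-SVP and the LUMO of partner A at -2.8 eV at B3LYP-D3(BJ)/def2-SVP, and partner B has the HOMO of partner B at -7.8 eV at B3LYP-D3(BJ)/def2-SVP and the LUMO of partner B at 0.2 eV at B3LYP-D3(BJ)/def2-SVP. Set side by side, the gap from the HOMO of partner B to the LUMO of partner A at B3LYP-D3(BJ)/def2-SVP, 5.0 eV, is smaller than the gap from the HOMO of partner A to the LUMO of partner B at B3LYP-D3(BJ)/def2-SVP, 6.5 eV.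

The electron count and the bonds at the saddle point come next. The bond orders are of Wiberg's kind, in the IAO basis and the charges are IAO charges, at B3LYP-D3(BJ)/def2-SVP. Between the two partners, partner B has given up 0.03 e of charge at the transition state, and partner A has taken up 0.03 e of charge at the transition state. The two new bonds show a bond order of 0.31 for C9-C5 at the transition state and a bond order of 0.31 for O3-C7. The three bonds already present in the partners show a bond order of 1.29 for C9-S8, a bond order of 2.40 for C5-C7 and a bond order of 1.14 for O3-S8. Measured against the whole change, C9-C5 has made 32% of its change in bond order, and O3-C7 has made 29% of its change in bond order. On average the two forming bonds stand at 30% of their change in bond order, and the calculation gives a synchronicity of 0.95 at the transition state. The blind forecast that the transition state would be central does not hold: the saddle point is early.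

The energies remain. For these, unless something else is named, an energy here is an electronic energy at ωB97M-V/def2-TZVP on geometries from B3LYP-D3(BJ)/def2-SVP in the gas phase, and a barrier is counted from the complex of the two partners. Closing the ring comes with a reaction energy in electronic energy between the minima at the two ends of the path at ωB97M-V/def2-TZVP//B3LYP-D3(BJ)/def2-SVP in the gas phase that comes to -45.0 kcal/mol. The height of the climb is the last question. The barrier in electronic energy above the complex of the two partners in the gas phase, always with the saddle point and the minima on both sides as optimised at B3LYP-D3(BJ)/def2-SVP, comes to 17.5 kcal/mol at B3LYP-D3(BJ)/def2-SVP, 20.8 kcal/mol at M06-2X/6-311+G(d,p), 22.5 kcal/mol at ωB97X-D/6-311+G(d,p), 27.0 kcal/mol at ωB97X-D/def2-TZVP and 24.9 kcal/mol at ωB97M-V/def2-TZVP. The blind forecast of 20.0 kcal/mol for the barrier in electronic energy above the complex of the two partners at ωB97M-V/def2-TZVP//B3LYP-D3(BJ)/def2-SVP in the gas phase was 4.9 kcal/mol too low.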